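`O[C:7](O)=[CH2:3].C[C:2](C)=[CH2:4]`

Two bonds have to be made in this step, C2-C3 and C4-C7, and you break none outright. C2-C4 drops to a single bond, and C7-C3 drops to a single bond. What do the partners bring? In `[CH2:3]=[C:7](O)O` you see two hydroxyl groups on C7 and a methylene end at C3. In `[CH2:4]=[C:2](C)C` you see two methyl groups on C2 and a methylene end at C4. Connect those atoms as the new bonds demand and you arrive at `C[C:2]1(C)[CH2:3][C:7](O)(O)[CH2:4]1`, a four-membered ring running through C2, C3, C7 and C4.

What lies between? A saddle point, where the reacting atoms form a ring of four atoms. That structure and the minima on both sides were optimised at B3LYP-D3(BJ)/def2-SVP in the gas phase. Every other level you will meet today is a single point on those geometries.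

Now, what do you want to ask? How high is this saddle point at the level that found it? What do the other levels give? And how far does each of them stand from that starting level?

Let me settle the convention for you. Energies are given in electronic energy at B3LYP-D3(BJ)/def2-SVP in the gas phase, unless something else is named, and a barrier is counted from the separated molecules.

Start at home: the calculation gives a barrier in electronic energy above the separated molecules at B3LYP-D3(BJ)/def2-SVP in the gas phase that comes to 56.4 kcal/mol. Take the next level along, and you have a barrier in electronic energy above the separated molecules at B3LYP/def2-SVP//B3LYP-D3(BJ)/def2-SVP in the gas phase that comes to 64.0 kcal/mol. Now change both the name of the method and the basis set. What appears at M06-2X/def2-TZVP? On those same geometries you find a barrier in electronic energy above the separated molecules at M06-2X/def2-TZVP//B3LYP-D3(BJ)/def2-SVP in the gas phase that comes to 61.0 kcal/mol. And at ωB97M-V/def2-TZVP? There you find a barrier in electronic energy above the separated molecules at ωB97M-V/def2-TZVP//B3LYP-D3(BJ)/def2-SVP in the gas phase that comes to 59.8 kcal/mol.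

Now for the shifts, taken in the same order, each measured from the level of the structures. What does the dispersion term do? At B3LYP-D3(BJ)/def2-SVP, in electronic energy, the D3(BJ) dispersion term lowers the barrier, counted from the separated molecules, by 7.6 kcal/mol. Next, what separates M06-2X/def2-TZVP from the starting level? Set against B3LYP-D3(BJ)/def2-SVP, M06-2X/def2-TZVP//B3LYP-D3(BJ)/def2-SVP raises the barrier, counted from the separated molecules, by 4.6 kcal/mol, both in electronic energy in the gas phase. Finally, put the same question to ωB97M-V/def2-TZVP. Set against B3LYP-D3(BJ)/def2-SVP, ωB97M-V/def2-TZVP//B3LYP-D3(BJ)/def2-SVP raises the barrier, counted from the separated molecules, by 3.3 kcal/mol, both in electronic energy in the gas phase.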